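Let us start with what the drawing gives us. On the board we have the cyclic sulfone `CC(=O)O[C:4]1=[CH:9][CH2:7][S:8](=O)(=O)[C@H:2]1C`, a ring of five atoms: C4, C9, C7, S8 and C2. C4 carries the acetoxy group and is double-bonded to C9. C7 is a methylene joined to the sulfur. C2, on the other side of the sulfur, carries a methyl group and a hydrogen and is a stereocentre. Its partner `CC(=O)O[C:4]1=[CH:9][CH2:7][S:8](=O)(=O)[C@@H:2]1C` has the opposite configuration at C2. The two are mirror images, and either enantiomer can take either of the paths that follow.

Now the fork. We write the two reactions out as `CC(=O)O[C:4]1=[CH:9][CH2:7][S:8](=O)(=O)[C@H:2]1C>>CC(=O)O/[C:4]([CH:9]=[CH2:7])=[CH:2]/C.O=[S:8]=O` and `CC(=O)O[C:4]1=[CH:9][CH2:7][S:8](=O)(=O)[C@@H:2]1C>>CC(=O)O/[C:4]([CH:9]=[CH2:7])=[CH:2]\C.O=[S:8]=O`. The bond changes are the same on both paths, and two bonds break. C7-S8 breaks and C2-S8 breaks, which releases sulfur dioxide. C7-C9 rises to a double bond, C4-C2 rises to a double bond, and C9-C4 drops to a single bond. The paths go by the name of the new alkene unit in the diene: the E-alkene path leads to `C=C/C(=C\C)OC(C)=O` and the Z-alkene path leads to `C=C/C(=C/C)OC(C)=O`.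

What would we say from the structures alone? The forecaster reasoned that the two carbons losing the sulfur would turn in a disrotatory sense. It reasoned that the methyl on C2 would then swing either inward toward C9 or outward away from it. On the E-alkene path the forecaster expected an inward swing, and mistakenly thought that it would carry the methyl into the region of the hydrogen on C9; that hydrogen points away from the opening ring, and an inward methyl approaches C7 and its inward hydrogen instead. On the forecaster's premise, the transition state should already feel the supposed contact with the hydrogen on C9, while the partly intact ring would hold C2, C4 and C9 close. On the Z-alkene path the methyl would swing outward and would end up cis to the acetoxy group. The forecaster judged that contact to be milder, since the acetoxy oxygen would be small at the point of contact and its acetyl could rotate away. The forecaster thought that the acetoxy group on C4 would act on both rotations alike. The forecaster expected that the Z-alkene path would have the lower barrier, and it guessed a size for that gap.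

What follows is electronic energy at ωB97M-V/def2-TZVP on geometries from B3LYP-D3(BJ)/def2-SVP in the gas phase wherever nothing else is named, with each barrier counted from the reactant at its lowest located minimum. The blind forecast that the Z-alkene path would have the lower barrier holds: the barrier in electronic energy above the reactant at its lowest located minimum at ωB97M-V/def2-TZVP//B3LYP-D3(BJ)/def2-SVP in the gas phase on the E-alkene path, 37.3 kcal/mol, is higher than that on the Z-alkene path, 32.4 kcal/mol. As for the size of the gap, the blind forecast of 2.0 kcal/mol for the gap by which the Z-alkene path would lie below the other, both barriers taken in electronic energy above the reactant at its lowest located minimum at ωB97M-V/def2-TZVP//B3LYP-D3(BJ)/def2-SVP in the gas phase, came out 2.9 kcal/mol too small.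

Let us put the two paths next to each other on the board. Side by side, the barrier in electronic energy above the reactant at its lowest located minimum at ωB97M-V/def2-TZVP//B3LYP-D3(BJ)/def2-SVP in the gas phase of the Z-alkene path lies 4.9 kcal/mol below that of the E-alkene path. The Z-alkene path is favoured over the E-alkene path, of the paths computed. A second pair of barriers sits beside these: the barrier in electronic energy above the reactant at its lowest located minimum at B3LYP-D3(BJ)/def2-SVP in the gas phase on the Z-alkene path, 18.9 kcal/mol, is lower than that on the E-alkene path, 22.2 kcal/mol. We also look at the product side, with the diene and sulfur dioxide apart: the reaction energy in electronic energy between the separate, relaxed molecules of the two sides at ωB97M-V/def2-TZVP//B3LYP-D3(BJ)/def2-SVP in the gas phase on the E-alkene path, 18.5 kcal/mol, is higher than that on the Z-alkene path, 16.5 kcal/mol.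

We turn to the transition states themselves, where the sulfur is leaving the ring. Charges are IAO charges and bond orders are Wiberg bond orders in the IAO basis, at B3LYP-D3(BJ)/def2-SVP. The transition state is central in both paths. On the E-alkene path we find C7-S8 at 2.49 Å and C2-S8 at 2.22 Å at the E-alkene transition state, and C7-S8 is further along than C2-S8 at the E-alkene transition state. On the Z-alkene path we find C7-S8 at 2.40 Å and C2-S8 at 2.21 Å at the Z-alkene transition state. The two paths are about the same in the C2-S8 distance, the charge on C7 and the charge on C2, all at the transition state. We spend our remaining attention on the sulfur and its bond to the methylene. For that bond, C7-S8 at the E-alkene transition state, 2.49 Å, is longer than that bond at the Z-alkene transition state, 2.40 Å. At the sulfur atom, the charge on S8 at the E-alkene transition state, 1.48 e, is more negative than that at the Z-alkene transition state, 1.51 e.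

Does the C7-S8 distance at the transition state go along with the barrier here?

In this pair the lower barrier in electronic energy above the reactant at its lowest located minimum at ωB97M-V/def2-TZVP//B3LYP-D3(BJ)/def2-SVP in the gas phase goes with the shorter C7-S8 distance at the transition state.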